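`C[C@@:6]12[N:4]=[N:2][C@@H:11]([N:3]=[N:10]1)[C:8](C)=[C:1]2C(F)(F)F>>C[c:6]1[n:4][n:2][cH:11][c:8](C)[c:1]1C(F)(F)F.[N:3]#[N:10]`

`C[C@@:6]12[N:4]=[N:2][C@@H:11]([N:3]=[N:10]1)[C:8](C)=[C:1]2Br>>C[c:6]1[n:4][n:2][cH:11][c:8](C)[c:1]1Br.[N:3]#[N:10]`

One class holds both reactions shown: taken from left to right as drawn, either one is a retro-Diels-Alder loss of dinitrogen from the bicyclic adduct of an azine and an alkyne.

The trifluoromethyl member and the bromo member share everything except one group. On the left-hand side of each stands a single bicyclic molecule: C6 and C11 are the bridgeheads, and three two-atom bridges join them, namely N4 and N2, N10 and N3, C1 and C8. C6 carries a methyl group, C8 a methyl group and C11 a hydrogen. On the right-hand side stand two molecules: a six-membered ring of C6, N4, N2, C11, C8 and C1, and dinitrogen, made of N3 and N10. Two bonds break, C6-N10 and N3-C11. No new pair of atoms is joined. N10-N3, a double bond on the left-hand side, is a triple bond on the right-hand side. In the ring, C6-N4, C6-C1, C11-N2 and C11-C8 gain double-bond character, and N2-N4 and C1-C8, drawn double on the left-hand side, become ring bonds of the same kind. The one group that is changed sits on C1 on both sides: a trifluoromethyl group in the trifluoromethyl member, a bromine atom in the bromo member. C1 is an end of C6-C1 and stands next to C6, where C6-N10 breaks. C8 stands between C1 and C11, where N3-C11 breaks.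

Two reaction energies within 1.0 kcal/mol of each other are too close to call; otherwise the more negative one is named as the lower; a reaction energy is, for both members, the difference between the separate, relaxed molecules of the two sides, left-hand side subtracted from right-hand side; in the solvent model no structure is relaxed again: reactants and products stand as optimised in the gas phase; the reaction energies compared are electronic ones, from the single level B3LYP-D3(BJ)/def2-SVP.

The reaction energies in the gas phase are -56.7 kcal/mol (the trifluoromethyl member) and -60.9 kcal/mol (the bromo member): the bromo member is lower in reaction energy by 4.2 kcal/mol.

In a conductor-like polarizable continuum model of acetonitrile the trifluoromethyl member shows a reaction energy of -57.8 kcal/mol, the bromo member one of -62.2 kcal/mol: the bromo member is lower in reaction energy by 4.4 kcal/mol.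

Run the bromo member's reaction forwards and the trifluoromethyl member's backwards, on paper: the energy of that exchange is the bromo member's reaction energy less the trifluoromethyl member's.

As the medium changes, the trifluoromethyl member's reaction energy shifts by -1.1 kcal/mol, the bromo member's by -1.3 kcal/mol; the difference was -4.2 kcal/mol and becomes -4.4 kcal/mol: a change of 0.2 kcal/mol.

For 48 pairs from 35 reactions of the class, the median shift of a reaction energy is 1.8 kcal/mol in size, the median change of a difference 0.2 kcal/mol; eight in ten differences change by 0.5 kcal/mol or less; a lower member can be named in the gas phase in 26 pairs: in the conductor-like model of acetonitrile the same member is lower in 25, the other in none, and the call is too close in 1; that count includes this pair.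

In the case of one more pair from this class, no correction is applied: the difference in the gas phase is taken over in the conductor-like model of acetonitrile, and eight times out of ten that misses by 0.5 kcal/mol or less; the lower member stays the lower in 25 of 26 pairs that can be ranked; for a single reaction energy the median shift is 1.8 kcal/mol, two times the difference's 0.2 kcal/mol or more; what is measured is the change of medium, not the error of the continuum model.

The rule, applied to this pair, misses by 0.2 kcal/mol, within the 0.5 kcal/mol allowed; and the bromo member keeps the lower reaction energy from the gas phase to the conductor-like model of acetonitrile.

How often such an estimate holds was counted on some computed cases of the class; for further cases it may hold less often.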